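A forecaster working blind saw the two structures and the bonds that change, and saw no number from any calculation. The reaction as drawn is `C[C:4](=[O:8])[C:9](C1OCCO1)=[C:1]=[O:3].FC(F)(F)[CH:6]=[O:2]>>C[C:4]1=[C:9](C2OCCO2)[C:1](=[O:3])[O:2][C@@H:6](C(F)(F)F)[O:8]1`. The step drawn here, read from left to right, is a [4+2] cycloaddition of an alpha-oxoketene with a carbonyl compound to a 1,3-dioxin-4-one. Partner A is `C[C:4](=[O:8])[C:9](=[C:1]=[O:3])C1OCCO1`, which bears C1, O3, C4, O8 and C9, and partner B is `[O:2]=[CH:6]C(F)(F)F`, which bears O2 and C6. In partner A, C9 carries C1, C4 and a dioxolane ring. C1 is the central carbon of the ketene and bears O3, while C4 bears a methyl group and O8. In partner B, C6 bears O2, a hydrogen and the trifluoromethyl group. Two bonds form, O8-C6 and C1-O2. The drawn product holds a six-membered ring with two ring oxygens. Read around that ring, the atoms run O8, C4, C9, C1, O2 and C6. In the same step C4-C9 rises to a double bond, and O8-C4, C9-C1 and C6-O2 each drop to a single bond.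

The forecaster reasoned that C1 would be the most electrophilic site of the pair and that O2 would be a reasonable lone-pair donor. It expected C1-O2 to be the shorter forming bond at the transition state and O8-C6 the longer one. The forecaster judged that the trifluoromethyl group would make C6 strongly electrophilic and that this would help O8 add to it. The forecaster thought that the same group would lower the donor ability of O2. The forecaster pictured the empty in-plane orbital of C1 open to attack by O2 with no out-of-plane penalty. It expected this free approach to hold the barrier below that of a cycloaddition with the usual geometric penalty. The forecaster argued that a stable cyclic ester as product should make the step appreciably exothermic. From that and the easy climb it concluded that the transition state should be early. It expected both forming bonds to remain well longer there than their final lengths. The forecaster concluded with one figure for the barrier and one length for each forming bond.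

Barriers are counted from the separated molecules; unless something else is named they are given in electronic energy, in the gas phase, at PBE0-D3(BJ)/def2-TZVP//B3LYP-D3(BJ)/def2-SVP. The energy balance of the whole step is a reaction energy of -35.1 kcal/mol in electronic energy between the separate, relaxed molecules of the two sides at PBE0-D3(BJ)/def2-TZVP//B3LYP-D3(BJ)/def2-SVP in the gas phase. For the climb, the calculation gives a barrier in electronic energy above the complex of the two partners at PBE0-D3(BJ)/def2-TZVP//B3LYP-D3(BJ)/def2-SVP in the gas phase that comes to 7.2 kcal/mol. The second count of the same climb is a barrier in electronic energy above the separated molecules at PBE0-D3(BJ)/def2-TZVP//B3LYP-D3(BJ)/def2-SVP in the gas phase that comes to 1.0 kcal/mol. The blind forecast of 10.0 kcal/mol for the barrier in electronic energy above the separated molecules at PBE0-D3(BJ)/def2-TZVP//B3LYP-D3(BJ)/def2-SVP in the gas phase lies 9.0 kcal/mol over the calculated value. Bringing both partners into the geometry of the saddle point costs energy, and the electronic distortion energy of partner A at B3LYP-D3(BJ)/def2-SVP in the gas phase, 12.2 kcal/mol, is larger than that of partner B, 6.7 kcal/mol. Opposite this cost stands an electronic interaction energy of -22.2 kcal/mol between the two distorted partners at the transition state at B3LYP-D3(BJ)/def2-SVP in the gas phase.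

The geometry of the saddle point comes next. The optimised structure has an O8-C6 distance of 1.92 Å at the transition state. The forecast of 2.10 Å for O8-C6 is 0.18 Å longer than the calculated value. The other new bond of the ring stands at a C1-O2 distance of 2.11 Å. The forecast of 1.80 Å for C1-O2 is 0.31 Å shorter than the calculated value. The closed ring has an O8-C6 distance of 1.40 Å at the product end of the path and a C1-O2 distance of 1.39 Å.

The electrons tell the rest, and bond orders are Wiberg bond orders in the IAO basis and charges are IAO charges, at B3LYP-D3(BJ)/def2-SVP. On the orbital side, the gap from the HOMO of partner B to the LUMO of partner A at B3LYP-D3(BJ)/def2-SVP, 6.9 eV, is larger than the gap from the HOMO of partner A to the LUMO of partner B at B3LYP-D3(BJ)/def2-SVP, 4.7 eV. Charge passes between the molecules: partner A has given up 0.11 e of charge at the transition state, and partner B has taken up 0.11 e of charge at the transition state. Along the path the bonds change in one stage. The new bonds stand at an O8-C6 bond order of 0.34 at the transition state and a C1-O2 bond order of 0.20. Within partner A the saddle point has a C4-C9 bond order of 1.24, an O8-C4 bond order of 1.54 and a C9-C1 bond order of 1.39. The carbonyl group of partner B has a C6-O2 bond order of 1.61. In terms of progress, O8-C6 has covered 32% of the way to its product bond order, and C1-O2 has covered 20% of the way to its product bond order. The two forming bonds have made 26% of their change in bond order on average, with a synchronicity of 0.77 at the transition state. The blind forecast that the transition state would be early holds: the saddle point is early.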